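For `c12cnn(-c3ccc(F)cc3)c1C=C[C@@]1(C2)CCC[C@@H]([C@@H]1O)C[C:5]#[CH:4].C1CCC([N:1]=[N+:7]=[N-:2])CC1>>[n:7]1[n:1]([c:5](C[C@@H]2[C@@H]([C@]3(CCC2)C=Cc2c(C3)cnn2-c2ccc(F)cc2)O)[cH:4][n:2]1)C1CCCCC1` the forecaster thought of a single concerted step. The drawing shows a cycloaddition of an azide to a terminal alkyne that gives the 1,5-triazole. The forecaster was shown the structures, the changing bonds, the method and what was asked, and no number.

In the substrate, C5 of the alkyne is bonded to a methylene group and C4 is the terminal carbon bearing hydrogen. In the cyclohexyl azide, the ring is bonded to N1, N7 is the central nitrogen and N2 is the terminal one. In the drawn product, C4-N2 and C5-N1 are new bonds.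

The forecaster expected the barrier to be chiefly the cost of bending the azide and the alkyne. It reasoned that neither partner was strongly electron-poor or electron-rich, so polar help should be slight. It judged that the partners would sit in a weakly bound minimum, and that this should add a little to the barrier. The forecaster argued that the secondary cyclohexyl group on N1 beside the side chain on C5 should add some cost against the opposite orientation.

For the transition state it expected only mild asynchrony. The forecaster reasoned that the bond to the substituted azide nitrogen tends to run ahead in the parent reaction. It argued that substitution at both N1 and C5 should hold C5-N1 back, while the terminal carbon C4 should approach N2 freely. The forecaster concluded that these effects should nearly cancel, with C5-N1 expected to stay slightly shorter than C4-N2.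

The origin of both energies and geometries is OrbMol v2, which is a neural network potential. The potential imitates ωB97M-V with def2-TZVPD. A small network taught on like steps at the potential's target DFT level corrected both geometries and energies. The zero is the two partners' complex, with gas-phase electronic energy.

The climb comes out as a 23.6 kcal/mol barrier. The blind guess of 24.0 kcal/mol for the barrier proved 0.4 kcal/mol too high. For the step overall, the calculation finds an energy change of -69.9 kcal/mol, from the first minimum to the last. The drawn product has C4-N2 at 1.36 Å at the product end, beside C5-N1 at 1.35 Å at the path's end. One conformer and arrangement of the partners was followed, and a lower one is not ruled out.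

GFN2-xTB gave the Wiberg bond orders and the charges. The former alkyne unit of the saddle point has C4-C5 with a bond order of 2.57 at the saddle point. The azide unit there shows N1-N7 with a bond order of 1.47, beside N7-N2 with a bond order of 2.06. The new contacts carry C4-N2 with a bond order of 0.29 and C5-N1 with a bond order of 0.24.

Turning to distances, the optimised structure has C4-N2 of length 2.12 Å in the transition state. The guess of 2.18 Å for C4-N2 came out 0.06 Å too long. The other new contact appears with C5-N1 of length 2.15 Å in the transition state. The guess of 2.13 Å for C5-N1 was 0.02 Å too short.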